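Start with the starting material, because the groups can be read straight off the drawing. A benzene ring carries two substituents, a methoxy group and an isocyano group, and one ring carbon with its hydrogen stands between the two carbons that carry them. The reaction as drawn is `COc1ccc[c:5]([N+:4]#[C-:8])c1>>COc1ccc[c:5]([C:8]#[N:4])c1`. As drawn, from left to right, this step is a rearrangement of an isocyanide to a nitrile.

Three atoms do the work. C5 is the ring carbon that bears the isocyano group. N4 is the nitrogen bonded to C5, and C8 is the terminal carbon at the outer end of the group, bonded to N4 and to nothing else. In the drawing of the starting material, N4 has a formal plus charge and C8 a formal minus charge. C5 has two ring neighbours, each a ring carbon with one hydrogen, and one of them leads on to the carbon with the methoxy group. So the methoxy group stands meta to C5, attached to the ring through its oxygen. Neither ring carbon directly beside C5 bears a substituent.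

Two bonds change in this step. C5-C8 forms. C5-N4 breaks. Both bonds sit on C5, so this one ring carbon is the atom that changes partner, and N4 and C8 are the two atoms it exchanges. The aryl group thus moves from nitrogen to carbon. In the product, `COc1ccc[c:5]([C:8]#[N:4])c1`, C5 is bonded to C8, and N4 is now the terminal atom, bonded to C8 and to nothing else. The formal charges of the starting material are gone from the drawing. N4 and C8 are joined by a triple bond as drawn on both sides, so the same two atoms stay on C5, attached by the other end. The methoxy group and the four ring hydrogens stay where they are in the drawing. How far have C5-C8 and C5-N4 come at the saddle point, and how does this step stand beside others of its kind?

How far a bond has come means the share that it has made of its change in Wiberg bond order between the path's two ends; energies are electronic, at B3LYP-D3(BJ)/def2-SVP, in the gas phase, counted from the minimum at the reactant end of the path. 42.1 kcal/mol is the barrier, -19.2 kcal/mol the reaction energy. At the saddle point C5-C8 measures 1.64 Å (bond order 0.69) and C5-N4 measures 1.79 Å (bond order 0.44). There the two forming and breaking bonds have come 61% of their way on the mean; in its class, 195 steps computed alike, the median is 61% and eight of ten lie between 53% and 62%: this step lies at that median. Three classes computed alike, in the order of their median reaction energies, each with that median and with the median of how far the bonds have come at its saddle points: a diimide reduction of an alkyne, 67 steps: -89.5 kcal/mol, 15%; this step's class, 195 steps: -19.3 kcal/mol, 61%; a [1,5]-sigmatropic shift of a silyl group around a cyclopentadiene ring, 152 steps: +1.4 kcal/mol, 51%. Within 8 points of the median of this step's class: there lie eight of ten or more of its steps, and so much a next step of the class has to allow for.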